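Look at the reaction as drawn, and at what sits on its reacting atoms: `O=[N+]([O-])c1cccc([C:6]#[N+:3][O-:2])c1.COC(=O)[C:7]#[C:8]C(F)(F)F>>COC(=O)[c:7]1[o:2][n:3][c:6](-c2cccc([N+](=O)[O-])c2)[c:8]1C(F)(F)F`.

The step drawn here, read from left to right, is a 1,3-dipolar cycloaddition of a nitrile oxide to an alkyne.

What do you have on the left? Two molecules. One is `O=[N+]([O-])c1cccc([C:6]#[N+:3][O-:2])c1`, a benzene ring that bears a nitro group and, meta to it, the nitrile oxide unit. In that unit C6 is bonded to the benzene ring and joined by a triple bond to N3, and N3 is bonded to O2. N3 carries a formal positive charge and O2 a formal negative charge. The other molecule is `COC(=O)[C:7]#[C:8]C(F)(F)F`, an alkyne with a triple bond between C7 and C8. What sits on those two carbons? C7 bears the methyl ester group, attached through its carbonyl carbon, and C8 bears the trifluoromethyl group. Neither carbon carries a hydrogen.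

And on the right? One molecule, `COC(=O)[c:7]1[o:2][n:3][c:6](-c2cccc([N+](=O)[O-])c2)[c:8]1C(F)(F)F`, an isoxazole: a five-membered ring in which O2, N3, C6, C8 and C7 follow one another in that order. Which bonds are new? C6-C8 forms, and O2-C7 forms, and these two new bonds close the ring. Which bonds are gone? No pair of bonded atoms comes apart: C6-N3 and C8-C7, triple bonds on the left, are bonds of the aromatic ring on the right. Where do the groups end up? The nitrophenyl group stands on C6, next to N3; the trifluoromethyl group stands on C8; the ester group stands on C7, next to O2. N3 and O2 carry no formal charge on the right.

All energies are electronic energies in the gas phase; a reaction energy is the difference between the separate, relaxed molecules of the two sides; the two levels differ in how the energy is computed, not in the structures: the geometries are those of B3LYP-D3(BJ)/def2-SVP.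

This step's reaction energy is -83.4 kcal/mol at M06-2X/def2-TZVP and -88.5 kcal/mol at ωB97M-V/def2-TZVP; that is a shift of -5.1 kcal/mol.

For this class (231 counted steps), the shift has its median at -4.8 kcal/mol; -5.4 kcal/mol to -3.9 kcal/mol holds eight of ten; among those counted, this step lies inside that span.

For a further step of this class, the estimate of the reaction energy at ωB97M-V/def2-TZVP is the value at M06-2X/def2-TZVP less 4.8 kcal/mol, with a margin of 0.9 kcal/mol (how far that span reaches from its median); such a margin covers the move from one level to the other and says nothing of the error left at the second.

Applied to this step, the rule turns -83.4 kcal/mol into -88.2 kcal/mol (less 4.8 kcal/mol); the calculation at ωB97M-V/def2-TZVP has -88.5 kcal/mol, 0.3 kcal/mol away, inside the margin.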